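Start with two molecules and the groups that the drawing puts at their reacting atoms: `C[C:4](N)=[C:8](C)C.C[C:1](=O)[NH2:9]>>C[C:1](=O)[C@@:4](C)(N)[C:8](C)(C)[NH2:9]`. The class of this step gathers steps that start from two molecules, drawn from a public data set and recomputed alike, in each of which, as here, a carbon-carbon bond forms, a carbon-nitrogen bond forms, a carbon-nitrogen bond breaks and a carbon-carbon double bond becomes a single bond. In the steps of one class the same bonds change and the same ones share an atom; the members have at most 10 non-hydrogen atoms.

What do you see on the left? The first molecule, `C[C:8](C)=[C:4](C)N`, is an enamine, and its double bond joins C4 to C8. C4 carries an amino group and a methyl group, and C8 carries two methyl groups. Neither carbon bears a hydrogen. The second molecule, `C[C:1]([NH2:9])=O`, is acetamide. C1 is its carbonyl carbon, and it carries a methyl group, the carbonyl oxygen and the nitrogen N9, which bears two hydrogens.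

Which bonds change? The amide bond C1-N9 breaks. The bond C1-C4 forms, joining the carbonyl carbon to the carbon with the amino group. The bond N9-C8 forms, joining the amide nitrogen to the carbon with two methyl groups. C4-C8 drops to a single bond. And how are the reacting atoms arranged at the saddle point? They make a ring of four atoms, running from C1 to C4, on to C8, on to N9 and back to C1.

What is new in the product, `C[C:1](=O)[C@@:4](C)(N)[C:8](C)(C)[NH2:9]`? C1 is now a ketone carbon, bonded to C4 in place of N9. C4 is a stereocentre as drawn, and it bears the acetyl group, an amino group, a methyl group and C8. C8 now bears N9 as an amino group, and the two nitrogens of the product stand on neighbouring carbons.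

The geometries come from B3LYP-D3(BJ)/def2-SVP; the barriers, electronic energies in the gas phase, count from the separated molecules. This step's barrier reads 50.4 kcal/mol at B3LYP-D3(BJ)/def2-SVP and 53.8 kcal/mol at ωB97M-V/def2-TZVP, a move by +3.4 kcal/mol. Its class, 217 steps computed alike, has a median of +3.7 kcal/mol for that change, with eight of ten from +2.1 kcal/mol to +5.5 kcal/mol: this step lies inside that span. For a next step computed alike expect the barrier at ωB97M-V/def2-TZVP within 1.8 kcal/mol of its barrier at B3LYP-D3(BJ)/def2-SVP plus the class's median: eight of ten or more of the counted steps lay inside. Taken as it is, this step's barrier at B3LYP-D3(BJ)/def2-SVP misses the one at ωB97M-V/def2-TZVP by 3.4 kcal/mol; with the median added it reads 54.1 kcal/mol and misses by 0.3 kcal/mol: within the allowance. This step is one of the 217 steps counted.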